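Start with the bonds in `C[S@:4](=O)[O:9][CH2:8][C:3](CC#N)=[CH2:5]>>C[S@@:4](=O)([CH2:5][C:3](CC#N)=[CH2:8])=[O:9]`: C5-S4 has to form and C8-O9 has to break. Now read the drawing atom by atom. S4 carries the methyl group and a terminal oxygen, and O9 bridges S4 and C8. C5 is the methylene end of the double bond at C3, and C8 is the methylene carbon on the other side of C3. The double bond has to shift: C5-C3 drops to a single bond and C3-C8 rises to a double bond. O9 stays on S4, and O9-S4 rises to a double bond. The cyanomethyl group on C3 takes part in none of this. At the transition state the reacting atoms S4, O9, C8, C3 and C5 form a ring of five atoms.

As drawn, from left to right, this step is a [2,3] rearrangement of an allyl sulfinate to an allyl sulfone.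

How high is the barrier of this step? One saddle point can carry several correct numbers, so which one do you quote, and from which zero do you count? Begin by fixing the ground you stand on. The level is ωB97M-V/def2-TZVP//B3LYP-D3(BJ)/def2-SVP in the gas phase, the energies are given in electronic energy and a barrier is counted from the reactant at its lowest located minimum, unless something else is named. On that ground the calculation gives a 38.3 kcal/mol barrier at ωB97M-V/def2-TZVP//B3LYP-D3(BJ)/def2-SVP in the gas phase, in electronic energy, above the reactant at its lowest located minimum.

Now walk through the kinds of energy, one at a time. Bring in the zero-point vibrations and you have a 36.9 kcal/mol barrier at ωB97M-V/def2-TZVP//B3LYP-D3(BJ)/def2-SVP in the gas phase, in electronic energy with zero-point energy, above the reactant at its lowest located minimum. What is the enthalpy of activation? It is the heat that the step takes up at constant pressure on the way from the reactant to the transition state. For this step you read a 36.7 kcal/mol barrier at ωB97M-V/def2-TZVP//B3LYP-D3(BJ)/def2-SVP in the gas phase, in enthalpy, above the reactant at its lowest located minimum. Next in line stands a 36.9 kcal/mol barrier at ωB97M-V/def2-TZVP//B3LYP-D3(BJ)/def2-SVP in the gas phase, in free energy (harmonic, 1 atm), above the reactant at its lowest located minimum. Treat the low modes differently and you arrive at a 37.1 kcal/mol barrier at ωB97M-V/def2-TZVP//B3LYP-D3(BJ)/def2-SVP in the gas phase, in free energy (low modes after Grimme, 1 atm), above the reactant at its lowest located minimum. And the standard state? Take the other one and you have a 36.9 kcal/mol barrier at ωB97M-V/def2-TZVP//B3LYP-D3(BJ)/def2-SVP in the gas phase, in free energy (harmonic, 1 M), above the reactant at its lowest located minimum, and beside it a 37.1 kcal/mol barrier at ωB97M-V/def2-TZVP//B3LYP-D3(BJ)/def2-SVP in the gas phase, in free energy (low modes after Grimme, 1 M), above the reactant at its lowest located minimum.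

From where do you count? Every number so far starts at the reactant at its lowest located minimum. The minimum at the reactant end of the path is a starting point of its own, and from it you count a 38.8 kcal/mol barrier at ωB97M-V/def2-TZVP//B3LYP-D3(BJ)/def2-SVP in the gas phase, in electronic energy, above the minimum at the reactant end of the path.

Where does the step lead? The path has a reaction energy of 5.5 kcal/mol at B3LYP-D3(BJ)/def2-SVP in the gas phase, in electronic energy, between the minima at the two ends of the path. The path also has a reaction energy of -9.1 kcal/mol at ωB97M-V/def2-TZVP//B3LYP-D3(BJ)/def2-SVP in the gas phase, in electronic energy, between the minima at the two ends of the path.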